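The ring of atoms in which the bonds change runs through five atoms of the two molecules in `[CH2:1]=[N+:2]=[N-:3].COC(=O)[C:6](NC(C)=O)=[CH2:8]>>COC(=O)[C@:6]1(NC(C)=O)[CH2:1][N:2]=[N:3][CH2:8]1`: C1, N2 and N3 of the one, C6 and C8 of the other. The three-atom chain is diazomethane, in which C1 carries two hydrogens, N2 a formal positive charge and N3 a formal negative charge. The other molecule is an alkene, a methyl ester of acrylic acid with an acetamido group on its inner carbon. The double bond joins C6 and C8. C8 is a methylene end with two hydrogens. C6 carries two groups: the methyl ester group, attached through its carbonyl carbon, and the acetamido group, attached through its nitrogen. Two new bonds close the ring: C1-C6 forms between the diazo carbon and the substituted alkene carbon, and N3-C8 forms between the terminal nitrogen and the methylene end. C1-N2 drops to a single bond, and C6-C8 drops to a single bond. In the product a new ring of five atoms stands, the formal charges on N2 and N3 are gone, and C6 is a saturated carbon bonded to C1 and C8 besides its two groups.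

We have computed 30 reactions of this reaction's class ourselves and counted them into a card (a summary in numbers, counted over reactions of one class); as drawn, each of them is a 1,3-dipolar cycloaddition of a diazo compound to an alkene; without exception they pair a diazo compound with 1,1-dicyanoethene, N-allylmaleimide, or a monosubstituted or 1,1-disubstituted alkene; the card takes, of each reaction, the path that bonds the substituted carbon of the alkene to the carbon end of the dipole. Measured from the separated molecules, every barrier here is an electronic energy at ωB97M-V/def2-TZVP//B3LYP-D3(BJ)/def2-SVP in the gas phase. With 14.1 kcal/mol as their median, eight of ten of the card's barriers fall between 9.1 kcal/mol and 20.5 kcal/mol. Tried on its own members, each left out in turn, the median of the others misses the calculated barrier by 3.9 kcal/mol on the mean; 30% of these estimates lie within two kcal/mol. Estimated from the other members alone, this reaction's barrier is 14.0 kcal/mol. The barrier that the calculation finds for this reaction is 15.2 kcal/mol. Of the card's barriers eight in ten fill a range, and this one lies inside it. At 1.2 kcal/mol too low, the estimate's miss is smaller than the card's mean error of 3.9 kcal/mol. At the saddle point, C1-C6: between 2.26 Å and 2.42 Å in eight of ten of the card's reactions, 2.33 Å by the card's estimate, 2.29 Å in the calculation; N3-C8: between 1.92 Å and 2.17 Å in eight of ten of the card's reactions, 2.10 Å by the card's estimate, 2.09 Å in the calculation.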